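For the step `Br[C:4]([CH:1]=[CH2:9])=[CH2:3].CNC(=O)[CH:6]=[CH2:2]>>CNC(=O)[C@@H:6]1[CH2:3][C:4](Br)=[CH:1][CH2:9][CH2:2]1`, which bonds have to be made and broken between the labelled atoms, what sits at those atoms, and what barrier does the step have in two kinds of calculation?

As drawn, from left to right, this step is a Diels-Alder reaction.

C9-C2 and C3-C6 have to be made, so two new carbon-carbon bonds form. No bond breaks. C9-C1 drops to a single bond, C4-C3 drops to a single bond, and C2-C6 drops to a single bond, while C1-C4 rises to a double bond.

The diene is `Br[C:4]([CH:1]=[CH2:9])=[CH2:3]`, a bromobutadiene. C3 and C9 are its two methylene ends, C4 carries the bromine atom, and C1 carries one hydrogen. Its two double bonds, C4-C3 and C9-C1, are joined through C1-C4.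

The other molecule is `CNC(=O)[CH:6]=[CH2:2]`, an acrylamide with a methyl group on nitrogen. Its double bond is C2-C6: C2 is a methylene end with no substituent, and C6 carries one hydrogen and the carbonyl carbon of the amide group.

The transition state is endo, the diene is s-cis in it, and its reacting atoms form a ring of six atoms.

The product `CNC(=O)[C@H:6]1[CH2:2][CH2:9][CH:1]=[C:4](Br)[CH2:3]1` has a new six-membered carbon ring, running C6, C3, C4, C1, C9, C2 and back to C6. Its one double bond is C1-C4, the bromine atom stays on C4, and C6 is now a stereocentre that bears the amide group, drawn as one configuration.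

Gas phase, electronic energies, barriers from the separated molecules; the geometries come from B3LYP-D3(BJ)/def2-SVP.

At M06-2X/def2-TZVP this step's barrier is 16.8 kcal/mol, at ωB97M-V/def2-TZVP 17.6 kcal/mol: a move by +0.8 kcal/mol.

For that change the class's median is +0.7 kcal/mol over 3,831 steps computed alike; eight of ten lie between -0.2 kcal/mol and +1.2 kcal/mol; this step lies inside that span.

In eight of ten or more of these steps the class's median, added to the barrier at M06-2X/def2-TZVP, gave the barrier at ωB97M-V/def2-TZVP to within 0.9 kcal/mol: on a next step of the class computed alike allow for that much.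

Tried on this step: 17.5 kcal/mol expected, 17.6 kcal/mol found at ωB97M-V/def2-TZVP: off by 0.1 kcal/mol, inside the allowance.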